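Start with the groups on and next to the reacting atoms in `C[C:1](=[C:7]=O)[CH:6](C)[C:2](N)=O>>C[C:1]1([C:2](N)=O)[C:7](=O)[CH:6]1C`. The steps of its class are taken from two public data sets and computed anew: those in which the same pattern of bonds between the same elements forms, breaks and changes in order.

The reactant is a ketene. C7 is its terminal carbon, double-bonded to C1 on one side and to oxygen on the other, and it bears nothing else. C1, the other ketene carbon, bears a methyl group and is joined by a single bond to C6. C6 is a saturated carbon with one hydrogen and one methyl group, and its fourth bond goes to C2. C2 is the carbonyl carbon of a primary amide: it carries a doubly bonded oxygen and an amino group, and the whole amide group is attached to the chain through C6-C2. The drawing is an open chain with the ketene at one end and the amide on the carbon next to it. It has no ring and no formal charges.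

Four carbons take part: C1, C2, C6 and C7. C6-C2 breaks, which takes the amide group off C6. C2-C1 forms, a new bond that places the amide group on C1. C6-C7 forms, a new bond to the ketene end, and C1-C7 drops to a single bond. Two bonds form and one breaks in this step. At the saddle point the reacting atoms form a ring of four atoms.

The product is a cyclopropanone: a new three-membered ring of C1, C6 and C7, with C7 as its ketone carbon. C1 now bears the methyl group and the amide group, and C6 bears its methyl group and its hydrogen.

Gas phase, electronic energies, barriers from the minimum at the reactant end of the path; the geometries come from B3LYP-D3(BJ)/def2-SVP. From B3LYP/def2-SVP to B3LYP-D3(BJ)/def2-SVP this step's barrier goes from 82.3 kcal/mol to 82.4 kcal/mol: by +0.1 kcal/mol. In its class, 256 steps computed alike, the same change comes to -0.5 kcal/mol in the median and to between -1.8 kcal/mol and +0.2 kcal/mol in eight of ten: this step lies inside that span. A small median move, -0.5 kcal/mol: what counts on a next step of this class computed alike is the allowance, 1.3 kcal/mol around the barrier at B3LYP/def2-SVP with the median added: it held in eight of ten or more of these steps. On this step itself 82.3 kcal/mol with the median added gives 81.8 kcal/mol, 0.6 kcal/mol from the 82.4 kcal/mol at B3LYP-D3(BJ)/def2-SVP: within that allowance; taken as it is, the barrier at B3LYP/def2-SVP misses that at B3LYP-D3(BJ)/def2-SVP by 0.1 kcal/mol; this step is itself among the 256 steps counted.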